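What does this step do to its atoms, and how does its energy come out?

Start with the groups at the reacting atoms. One molecule is `CC(=O)[C:4]#[N+:3][N-:7]C`: an acetyl group sits on C4, N3 next to it carries the formal positive charge, and N7 carries the formal negative charge and a methyl group. The other is `CO[C:5]#[CH:2]`, methoxyacetylene: a methoxy group sits on C5, and C2 is the terminal carbon with its hydrogen. The product side holds one molecule, `CO[c:5]1[c:4](C(C)=O)[n:3][n:7](C)[cH:2]1`, a pyrazole.

The step drawn here, read from left to right, is a 1,3-dipolar cycloaddition of a nitrile imine to an alkyne.

Two bonds are new on the product side. C4-C5 forms between the carbon bearing the acetyl group and the carbon bearing the methoxy group. N7-C2 forms between the nitrogen bearing the methyl group and the terminal carbon of the alkyne. The ring of the product has five atoms, and both new bonds lie in it. No bond breaks outright. What is gone is two triple bonds: C4-N3 is drawn triple in the reactant and is a ring bond in the product, and C5-C2 is drawn the same way on each side. The formal charges on N3 and N7 are gone too, and the product is drawn with none.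

Geometries, harmonic frequencies and energies are all computed at B3LYP-D3(BJ)/def2-SVP in the gas phase; a reaction energy here is the product side's energy less the reactant side's, taken between the separate, relaxed molecules of the two sides; the class is one in which two molecules become one. The correction of this step is +6.0 kcal/mol: its reaction energy is -115.3 kcal/mol in electronic energy and -109.3 kcal/mol with zero-point energy. Every vibration keeps some energy even at absolute zero, its zero-point energy; two molecules end as one, so free motion has turned into further vibrations, and the product side holds more zero-point energy. Over all 22,029 computed steps in which two molecules become one, whatever their class, none larger than 28 non-hydrogen atoms, the median of the corrections is +4.5 kcal/mol and four in five fall between +3.4 kcal/mol and +5.6 kcal/mol; for a similar step of a class not counted here: add 4.5 kcal/mol to its electronic reaction energy; margin 1.1 kcal/mol. That margin comes from the classes counted, most of them cycloadditions, and holds less often outside them. Among 384 counted steps of this class the median correction is +5.8 kcal/mol; +5.3 kcal/mol to +7.0 kcal/mol holds four in five; this step lies inside that range. For a further step of the class: add 5.8 kcal/mol to its electronic reaction energy to obtain the one with zero-point energy; margin 1.2 kcal/mol, that range's farthest reach from its median; such a margin covers the correction alone and says nothing of how accurate either reaction energy is. Worked on this step, the rule by the count of molecules gives -110.8 kcal/mol; computed: -109.3 kcal/mol; 1.5 kcal/mol apart, outside the count's margin of 1.1 kcal/mol. Worked with the class's median, -115.3 kcal/mol plus 5.8 kcal/mol comes to -109.5 kcal/mol, 0.2 kcal/mol from the computed -109.3 kcal/mol, inside the class's margin of 1.2 kcal/mol; here the class's rule comes nearer.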